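Start with the groups on the reacting atoms. In `CC[CH:1]=[N+:7]=[N-:5]` the carbon end, C1, carries one ethyl group and one hydrogen, and it is joined to N7, which is joined in turn to the terminal nitrogen N5. In `C[C:2]1=[C:9](C)C(=O)OC1=O` the double bond C2-C9 lies inside a five-membered ring. Each of its two carbons bears one methyl group and one carbonyl carbon, and the two carbonyl carbons are linked through the ring oxygen, giving a cyclic anhydride.

Which bonds have to change? As drawn, C1 must bond to C2 and N5 must bond to C9: C1-C2 forms and N5-C9 forms, while C2-C9 drops to a single bond and C1-N7 drops to a single bond. At the transition state the reacting atoms C1, N7, N5, C9 and C2 form a ring of five atoms, on both paths.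

What then separates the two paths? Each makes the same bonds, and neither touches the anhydride ring beyond C2 and C9. The difference lies at C1, the carbon that bears the ethyl group. Path 2 leads to `CC[C@H:1]1[N:7]=[N:5][C@@:9]2(C)C(=O)OC(=O)[C@@:2]12C` and path 1 leads to `CC[C@@H:1]1[N:7]=[N:5][C@@:9]2(C)C(=O)OC(=O)[C@@:2]12C`. The two structures are drawn with opposite configuration at C1 and with the same configuration everywhere else.

Which configuration should come with the lower barrier? The forecaster reasoned that the answer would lie in the neighbour that the ethyl group meets in the forming ring. It reasoned that path 1 would set the ethyl group on the side of the methyl group on C2, and that path 2 would set it on the side of the anhydride carbonyl groups. The forecaster thought that the methyl group would reach straight into the space the ethyl group needs on path 1. The forecaster pictured the anhydride ring as planar, with its carbonyl oxygen turned away from the reaction site. It thought that the nitrogen end might also gain a weak attractive contact with the carbonyl pi system. The forecaster expected that path 2 would have the lower barrier. It guessed a figure for the gap as well.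

The level is ωB97M-V/def2-TZVP//B3LYP-D3(BJ)/def2-SVP in the gas phase and the energies are given in electronic energy, unless something else is named; a barrier is counted from the separated molecules. For the two barriers, the blind forecast that path 2 would have the lower barrier holds: the barrier in electronic energy above the separated molecules at ωB97M-V/def2-TZVP//B3LYP-D3(BJ)/def2-SVP in the gas phase on path 2, 8.7 kcal/mol, is lower than that on path 1, 9.9 kcal/mol. The blind forecast of 1.5 kcal/mol for the gap by which path 2 would lie below the other, both barriers taken in electronic energy above the separated molecules at ωB97M-V/def2-TZVP//B3LYP-D3(BJ)/def2-SVP in the gas phase, came out 0.3 kcal/mol too large, which counts as a hit.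

Which way does the comparison come down, and by how much? In the calculation, the barrier in electronic energy above the separated molecules at ωB97M-V/def2-TZVP//B3LYP-D3(BJ)/def2-SVP in the gas phase of path 1 lies 1.2 kcal/mol above that of path 2. With both saddle points in hand, path 2 is favoured over path 1, of the paths computed.

Where along the path do the two saddle points lie? Charges are IAO charges and bond orders are Wiberg bond orders in the IAO basis, at B3LYP-D3(BJ)/def2-SVP. As for their position, the transition state is early in both paths.

Do the two saddle points differ in how far C1-C2 and N5-C9 have come, or in the charges on C1, N5, C2 and C9? The two paths are about the same in the mean share of their change in bond order that the two forming bonds have made, the charge on C1, the charge on N5, the charge on C2, the charge on C9 and the synchronicity, all at the transition state.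

Does the product side carry a difference of its own? For the two computed products, the reaction energy in electronic energy between the separate, relaxed molecules of the two sides at ωB97M-V/def2-TZVP//B3LYP-D3(BJ)/def2-SVP in the gas phase on path 2, -32.8 kcal/mol, and that on path 1, -32.7 kcal/mol, are about the same.

How far does the gap between the barriers hang on the level of theory? On that question the calculation adds that the barrier in electronic energy above the separated molecules at B3LYP-D3(BJ)/def2-SVP in the gas phase on path 2, 4.8 kcal/mol, is lower than that on path 1, 6.3 kcal/mol.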